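Notes to self on the fragmentation of `C=CNC(C)(C)C(C)O`. Start with what sits where, using the labelled drawing `C=[CH:8][NH:2][C:5](C)(C)[CH:4](C)O`. N2 is a secondary amine nitrogen bonded to the vinyl carbon C8 on one side and to C5 on the other. C8 carries H8 and is doubly bonded to a terminal methylene group. C5 is quaternary: two methyl groups, N2 and C4. C4 bears a methyl group, a hydroxyl group and one hydrogen.

The products are `C=[C-:8][NH+:2]=[C:5](C)C` and `C[CH2:4]O`. Reading the two sides against each other: C5-C4 breaks, C8-H8 breaks, and C4-H8 forms, so H8 ends up on the carbon that departs as ethanol. C5-N2 rises to a double bond. What stays is drawn with a positive formal charge on N2 and a negative one on C8.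

The saddle point and the minima on both sides of it were optimised once, at B3LYP-D3(BJ)/def2-SVP; the other levels are single points on those structures. Convention for what comes next: barriers are counted from the minimum at the reactant end of the path; unless something else is named they are given in electronic energy, in the gas phase, at B3LYP-D3(BJ)/def2-SVP.

Open questions. How high is the barrier for a step that splits a carbon-carbon bond and separates charge? By how much does that number differ at the two other levels? What does the reaction energy come to at each level?

Shifts before absolute values, starting with the same functional minus its dispersion term: in electronic energy in the gas phase, the change from B3LYP-D3(BJ)/def2-SVP to B3LYP/def2-SVP//B3LYP-D3(BJ)/def2-SVP moves the barrier, counted from the minimum at the reactant end of the path, by 0.8 kcal/mol, which counts as about the same. For the second single-point level, in electronic energy in the gas phase, the change from B3LYP-D3(BJ)/def2-SVP to ωB97M-V/def2-TZVP//B3LYP-D3(BJ)/def2-SVP raises the barrier, counted from the minimum at the reactant end of the path, by 7.1 kcal/mol.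

Now the barriers themselves, same order: keeping the structures of the saddle point and of the minima on both sides as B3LYP-D3(BJ)/def2-SVP gave them, the barrier in electronic energy above the minimum at the reactant end of the path in the gas phase is 83.8 kcal/mol at B3LYP-D3(BJ)/def2-SVP, 83.0 kcal/mol at B3LYP/def2-SVP and 90.8 kcal/mol at ωB97M-V/def2-TZVP.

Reaction energies, kept apart from the barriers. The geometry's own level yields a reaction energy of 53.5 kcal/mol in electronic energy between the minima at the two ends of the path at B3LYP-D3(BJ)/def2-SVP in the gas phase. The first single point has a reaction energy of 49.3 kcal/mol in electronic energy between the minima at the two ends of the path at B3LYP/def2-SVP//B3LYP-D3(BJ)/def2-SVP in the gas phase. The second single point comes with a reaction energy of 59.7 kcal/mol in electronic energy between the minima at the two ends of the path at ωB97M-V/def2-TZVP//B3LYP-D3(BJ)/def2-SVP in the gas phase.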